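Two alkyl groups flank the reacting atoms in `CC(C)C[CH2:9][S:5][S@@:8](C(C)C)=[O:7]>>CC(C)C[CH:9]=[S:5].CC(C)[S:8][OH:7]`: an isobutyl group sits on C9, which also carries H9 and is bonded to S5, and an isopropyl group sits on S8, which also carries O7 and is bonded to S5. As drawn, from left to right, this step is a syn elimination of a thiosulfinate over five centres, giving a thiocarbonyl compound and a sulfenic acid. Three bonds change as drawn: H9-O7 forms, while H9-C9 and S5-S8 break. Along with these, C9-S5 rises to a double bond and S8-O7 drops to a single bond. At the transition state H9, C9, S5, S8 and O7 form a ring of five atoms.

The forecaster reasoned that O7 should act as an internal base of limited strength. It reasoned that the cyclic transition state should be less relaxed than a larger ring. In the forecaster's view both points should add to the barrier. The forecaster assumed that the isobutyl group would give the new carbon-sulfur double bond no conjugative help. It reasoned that the products should be high in energy, and it concluded that the transition state should lie late. The forecaster pictured H9 as having largely left C9 without having settled on O7, and it inferred that H9-C9 should be further along than H9-O7.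

The optimised transition state shows lengths of 1.22 Å for H9-O7 and 1.38 Å for H9-C9 and 2.59 Å for S5-S8 at the transition state. The two bonds that break start from H9-C9 measuring 1.10 Å at the reactant end of the path and S5-S8 measuring 2.22 Å, and the new bond arrives at H9-O7 measuring 0.98 Å at the product end of the path. On the forming bond to oxygen, the blind forecast of 1.20 Å for H9-O7 at the transition state came out 0.02 Å too short, which counts as a hit. The forecast of 1.40 Å for H9-C9 came out 0.02 Å too long, which counts as a hit.

How far has each bond come at this point? The bond orders are of Wiberg's kind, in the IAO basis and the charges are IAO charges, at B3LYP-D3(BJ)/def2-SVP. The saddle point carries H9-O7 with a bond order of 0.46 at the transition state and H9-C9 with a bond order of 0.42. H9-O7 stands at 55% of its change in bond order, and H9-C9 stands at 57% of its change in bond order. The blind forecast that H9-C9 would be further along than H9-O7 at the transition state does not hold: H9-C9 and H9-O7 are about equally far along at the transition state. Along the path H9-C9 and H9-O7 change together. For the sulfur-sulfur bond, the bond order of H9-C9 at the transition state, 0.42, and that of S5-S8, 0.41, are about the same, and S5-S8 stands at 51% of its change in bond order at the transition state. The other two ring bonds show C9-S5 with a bond order of 1.37 and S8-O7 with a bond order of 1.09.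

Where does this place the saddle point between the two ends? The three forming and breaking bonds have made 54% of their change in bond order on average, and the saddle point is central. Along the path the bonds change in one stage.

Which atoms move in the motion across the saddle point? The calculation finds a single imaginary frequency of 1360i cm-1. H9-O7 makes up 48% of the stretching of the three forming and breaking bonds in the imaginary mode, H9-C9 makes up 52% of the stretching of the three forming and breaking bonds in the imaginary mode, and S5-S8 makes up 0% of the stretching of the three forming and breaking bonds in the imaginary mode.

How high is the barrier, then? Unless something else is named, barriers are counted from the minimum at the reactant end of the path and given in electronic energy, in the gas phase, at ωB97M-V/def2-TZVP//B3LYP-D3(BJ)/def2-SVP. One set of structures, the saddle point and the minima on both sides as optimised at B3LYP-D3(BJ)/def2-SVP, gives a barrier in electronic energy above the minimum at the reactant end of the path in the gas phase of 16.6 kcal/mol at B3LYP-D3(BJ)/def2-SVP, 16.9 kcal/mol at PBE0-D3(BJ)/def2-SVP, 22.5 kcal/mol at ωB97X-D/6-311+G(d,p), 28.0 kcal/mol at ωB97X-D/def2-TZVP and 27.7 kcal/mol at ωB97M-V/def2-TZVP. The blind forecast of 33.0 kcal/mol for the barrier in electronic energy above the minimum at the reactant end of the path at ωB97M-V/def2-TZVP//B3LYP-D3(BJ)/def2-SVP in the gas phase came out 5.3 kcal/mol too high. The step ends with a reaction energy of 16.7 kcal/mol at ωB97M-V/def2-TZVP//B3LYP-D3(BJ)/def2-SVP in the gas phase, in electronic energy, between the minima at the two ends of the path.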